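Reading the drawing: `CCC/[C:6](=[CH:9]\COC[CH:7]=[CH2:1])[CH:5]=[CH2:3]>>CCC[C:6]1=[CH:5][CH2:3][CH2:1][C@H:7]2COC[C@H:9]21`.

C6 carries a propyl group, is double-bonded to C9 and is joined by a single bond to C5, which is double-bonded to the terminal methylene C3. C9 has one hydrogen and a methylene of the tether, which runs through an ether oxygen and another methylene to C7. C7 is double-bonded to C1, another terminal methylene. So the reacting atoms are the chain C3, C5, C6, C9 and the pair C7, C1, with the propyl group on an inner carbon of that chain and the tether on an outer one. The two new bonds are C9-C7 and C3-C1. C6-C5 gains double-bond character, while C9-C6, C5-C3 and C7-C1 each drop to a single bond. In the product, `CCC[C:6]1=[CH:5][CH2:3][CH2:1][C@H:7]2COC[C@@H:9]12`, the atoms C3, C5, C6, C9, C7 and C1 make a six-membered carbon ring, and C7 and C9 also belong to a five-membered ring that holds the oxygen.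

The step drawn here, read from left to right, is an intramolecular Diels-Alder reaction.

The saddle point and the minima on both sides were optimised at B3LYP-D3(BJ)/def2-SVP, and at that saddle point the ring fusion is cis. Every other level in these notes is a single point on those geometries. How high is the barrier at the geometry's own level? What is the reaction energy there? And how far do both numbers differ from level to level?

Here the level is B3LYP-D3(BJ)/def2-SVP in the gas phase, energies are told in electronic energy and a barrier is measured from the reactant at its lowest located minimum, save where something else is named. The calculation gives a 21.3 kcal/mol barrier above the reactant at its lowest located minimum, in electronic energy at B3LYP-D3(BJ)/def2-SVP in the gas phase. For reactant and product it has a reaction energy that comes to -39.2 kcal/mol between the reactant and the product, each at its lowest located minimum, in electronic energy at B3LYP-D3(BJ)/def2-SVP in the gas phase.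

Next I keep the functional and swap the basis set. On the same geometries the step has a 23.5 kcal/mol barrier above the reactant at its lowest located minimum, in electronic energy at B3LYP-D3(BJ)/def2-TZVP//B3LYP-D3(BJ)/def2-SVP in the gas phase. Between the two minima I note a reaction energy that comes to -33.7 kcal/mol between the reactant and the product, each at its lowest located minimum, in electronic energy at B3LYP-D3(BJ)/def2-TZVP//B3LYP-D3(BJ)/def2-SVP in the gas phase. Set against B3LYP-D3(BJ)/def2-SVP, B3LYP-D3(BJ)/def2-TZVP//B3LYP-D3(BJ)/def2-SVP raises the barrier, counted from the reactant at its lowest located minimum, by 2.2 kcal/mol; both barriers are in electronic energy in the gas phase.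

Now another functional, on the basis set of the geometries. Here the step has an 18.9 kcal/mol barrier above the reactant at its lowest located minimum, in electronic energy at PBE0-D3(BJ)/def2-SVP//B3LYP-D3(BJ)/def2-SVP in the gas phase. The two ends of the step are separated by a reaction energy that comes to -50.3 kcal/mol between the reactant and the product, each at its lowest located minimum, in electronic energy at PBE0-D3(BJ)/def2-SVP//B3LYP-D3(BJ)/def2-SVP in the gas phase. Set against B3LYP-D3(BJ)/def2-SVP, PBE0-D3(BJ)/def2-SVP//B3LYP-D3(BJ)/def2-SVP lowers the barrier, counted from the reactant at its lowest located minimum, by 2.4 kcal/mol; both barriers are in electronic energy in the gas phase.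

Same functional again, with the other basis set. On those geometries the step comes to a 20.5 kcal/mol barrier above the reactant at its lowest located minimum, in electronic energy at PBE0-D3(BJ)/def2-TZVP//B3LYP-D3(BJ)/def2-SVP in the gas phase. For the two minima I write down a reaction energy that comes to -45.9 kcal/mol between the reactant and the product, each at its lowest located minimum, in electronic energy at PBE0-D3(BJ)/def2-TZVP//B3LYP-D3(BJ)/def2-SVP in the gas phase. Set against B3LYP-D3(BJ)/def2-SVP, PBE0-D3(BJ)/def2-TZVP//B3LYP-D3(BJ)/def2-SVP moves the barrier, counted from the reactant at its lowest located minimum, by 0.8 kcal/mol: the two values count as about the same; both barriers are in electronic energy in the gas phase.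

The last level differs from the geometry's own in both functional and basis set. On those geometries it yields a 23.1 kcal/mol barrier above the reactant at its lowest located minimum, in electronic energy at M06-2X/6-31G(d)//B3LYP-D3(BJ)/def2-SVP in the gas phase. Reactant and product stand apart by a reaction energy that comes to -44.8 kcal/mol between the reactant and the product, each at its lowest located minimum, in electronic energy at M06-2X/6-31G(d)//B3LYP-D3(BJ)/def2-SVP in the gas phase. Set against B3LYP-D3(BJ)/def2-SVP, M06-2X/6-31G(d)//B3LYP-D3(BJ)/def2-SVP raises the barrier, counted from the reactant at its lowest located minimum, by 1.8 kcal/mol; both barriers are in electronic energy in the gas phase.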